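`N#C[C:3]1=[CH:9][CH:1]=[CH:5]C1.FC(F)(F)[CH:8]=[O:7]>>N#C[C@@:3]12C[C@@H:5]([CH:1]=[CH:9]1)[C@H:8](C(F)(F)F)[O:7]2`

`N#C[C:3]1=[CH:9][CH:1]=[CH:5]C1.C[CH:8]=[O:7]>>C[C@@H:8]1[C@@H:5]2C[C@@:3](C#N)([CH:9]=[CH:1]2)[O:7]1`

Taken from left to right as drawn, the one reaction is a hetero-Diels-Alder reaction of a diene with a heterodienophile and so is the other.

Same in the trifluoromethyl member and the methyl member: the left-hand side holds a five-membered carbon ring and a separate aldehyde. The ring carries a cyano group on C3, has double bonds at C3-C9 and C1-C5, and has one methylene carbon between C3 and C5. In the aldehyde, C8 is doubly bonded to O7. The right-hand side is a single bicyclic molecule. Its new bonds are C5-C8 and C3-O7, and these close a six-membered ring of C3, C9, C1, C5, C8 and O7, with the methylene carbon as a one-atom bridge between C3 and C5. No single bond of the left-hand side is gone; what is gone is three double bonds. C3-C9, C1-C5 and C8-O7 each drops to a single bond, and C1-C9 rises to a double bond. The one group that is changed stands on C8: a trifluoromethyl group in the trifluoromethyl member, a methyl group in the methyl member. So it sits directly on an atom whose bonds change, on both sides: on the aldehyde carbon on the left-hand side, and on the ring carbon bonded to O7 and C5 on the right-hand side.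

A reaction energy is, for both members, the difference between the separate, relaxed molecules of the two sides, left-hand side subtracted from right-hand side; only the medium changes; the reaction energies stay electronic and at B3LYP-D3(BJ)/def2-SVP; lower means more negative or less positive, and a lower member is named only where the two differ by more than 1.0 kcal/mol; reactants and products keep their gas-phase structures, and the solvent model is applied to these in a single-point calculation.

The trifluoromethyl member's reaction energy in the gas phase amounts to -10.2 kcal/mol, the methyl member's to -1.1 kcal/mol; the difference comes to 9.1 kcal/mol, and the lower value belongs to the trifluoromethyl member.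

In a conductor-like polarizable continuum model of toluene the reaction energy of the trifluoromethyl member is -9.0 kcal/mol and that of the methyl member 0.7 kcal/mol; the two differ by 9.7 kcal/mol, with the trifluoromethyl member the lower.

Subtracting the trifluoromethyl member's reaction energy from the methyl member's gives the energy of a formal exchange: the methyl member's reaction forwards, the trifluoromethyl member's backwards.

The trifluoromethyl member's reaction energy shifts by +1.2 kcal/mol between the gas phase and the conductor-like model of toluene; the methyl member's shifts by +1.8 kcal/mol; the difference reads +9.1 kcal/mol in the gas phase and +9.7 kcal/mol in the conductor-like model of toluene and so changes by 0.6 kcal/mol.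

For 479 pairs from 470 reactions of the class, 0.3 kcal/mol is the median size of a difference's change, 1.1 kcal/mol that of a reaction energy's shift; in eight pairs out of ten the change is 0.7 kcal/mol or less; of 337 pairs with a lower member in the gas phase, that member is still the lower in the conductor-like model of toluene in 324, the other one in none, and the call is too close in 13; this pair is part of that count.

On a further pair from this class, the difference in the gas phase is kept as the estimate in the conductor-like model of toluene, with 0.7 kcal/mol either way covering eight cases out of ten; the ranking is kept in 324 of 337 ranked pairs; one reaction energy alone shifts by 1.1 kcal/mol in the median, at least double the 0.3 kcal/mol of a difference; what is measured is the change of medium, not the error of the continuum model.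

In this pair the difference changes by 0.6 kcal/mol, within the rule's 0.7 kcal/mol; the trifluoromethyl member stays the lower member, in the gas phase and in the conductor-like model of toluene.

How often such an estimate holds was counted on some computed cases of the class; for further cases it may hold less often.

B3LYP-D3(BJ)/def2-SVP puts the gas-phase reaction energies too high: on the same geometries ωB97M-V/def2-TZVP gives -14.0 kcal/mol for the trifluoromethyl member and -5.9 kcal/mol for the methyl member. In toluene that makes -4.1 kcal/mol for the methyl member, which is downhill, not uphill.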